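Question: for the fragmentation `C[CH:2](C)[C:9](N)(O)[CH:7]=O>>C[C:2](C)=[C:9](N)O.O=[CH2:7]`, what would one forecast from the structures alone for the barrier, for the changing bonds at the saddle point and for the position of the transition state, and what does the calculation give?

The forecaster could see the drawn structures, the list of bonds that change, and the level and medium of the calculation. It could see no length, no bond order and no energy. The structures themselves say the following. In the reactant `C[CH:2](C)[C:9](N)(O)[CH:7]=O`, H2 sits on C2, which also carries two methyl groups. C2 is bonded to C9, and C9 bears an amino group, a hydroxy group and the aldehyde carbon C7. In the products, `C[C:2](C)=[C:9](N)O` and `O=[CH2:7]`, the former H2 is bonded to C7. The bond C7-H2 forms, C2-H2 breaks, C9-C7 breaks, and C9-C2 rises to a double bond.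

On the barrier, the forecaster reasoned that the bond from the tertiary carbon to its hydrogen should be comparatively weak. It thought that the amino and hydroxy groups on C9 would stabilise the emerging double bond and would ease the departure of the aldehyde fragment. The forecaster argued that the carbonyl oxygen would help the aldehyde carbon to accept the hydrogen. Against this, it reasoned that a carbon-carbon single bond would have to be cleaved, and that the products should offer no strong gain in energy. The forecaster concluded that these influences would leave a barrier above those of ordinary hydrogen shifts.

On the geometry, the forecaster pictured the hydrogen roughly equidistant from its two carbon partners, so that the new bond to C7 would be clearly stretched. It expected the breaking carbon-carbon bond to be strongly elongated beyond its reactant length. The forecaster assumed that bond making and bond breaking would be comparably advanced, and it inferred that the transition state should be central.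

The RGD1 data set gives the saddle point and the energies: electronic energies at B3LYP-D3/TZVP in the gas phase, each side as the set optimised it, each molecule on its own. Ours, on the set's geometries, are the bond orders (Wiberg, IAO basis) and the IAO charges, at B3LYP-D3(BJ)/def2-SVP. The set assigned the saddle point to this reaction with a trained classifier, and it reports no path followed from it at a DFT level.

At the saddle point the reacting atoms H2, C2, C9 and C7 form a ring of four atoms. The hydrogen comes up as the opening item, and the optimised structure has a C7-H2 distance of 1.21 Å at the transition state. On that length, the forecast of 1.45 Å for C7-H2 was 0.24 Å too long. The other side of the hydrogen is described by a comparison: C7-H2 at the transition state, 1.21 Å, is shorter than C2-H2, 1.68 Å. The hydrogen thus lies closer to C7 than the roughly equidistant position that was forecast.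

The carbon-carbon bond to the aldehyde carbon is the next item. In the calculation it appears with a C9-C7 distance of 1.64 Å at the transition state. The forecast of 2.10 Å for C9-C7 was 0.46 Å too long.

The bond orders describe the same picture in another measure. The analysis assigns a bond order of 0.66 for C7-H2, and the bond order of C2-H2 at the transition state, 0.21, is smaller than that of C9-C7, 0.75. The fourth bond of the ring has a bond order of 1.02 for C9-C2 at the transition state.

How much of its change has each bond made at the saddle point? For the two bonds to hydrogen, C7-H2 stands at 72% of its change in bond order, and C2-H2 stands at 77% of its change in bond order. For the carbon-carbon bond, C9-C7 stands at 20% of its change in bond order. Set against the bonds to hydrogen, at the transition state, C9-C7 is less advanced than C7-H2, and at the transition state, C2-H2 is further along than C9-C7. The cleavage of C9-C7 thus lags further behind than the guess of comparably advanced bond making and breaking allowed. The mean follows: on average the three forming and breaking bonds stand at 56% of their change in bond order at the transition state. Regarding the position of the saddle point, the blind forecast that the transition state would be central holds: this is a central transition state.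

The energies come at the end. The two sides are separated by a 25.3 kcal/mol reaction energy. The way back from alkene and formaldehyde has a reverse barrier of 34.2 kcal/mol above the separate products. In the forward direction the data set has a barrier above the reactant that comes to 59.5 kcal/mol. For this height, the blind forecast of 42.0 kcal/mol for the barrier was 17.5 kcal/mol too low.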